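Exam question: trace the step `COC(=O)[N:9]=[N+:1]=[N-:3].COC(OC)/[CH:8]=[CH:2]/C>>COC(=O)[N:9]1[N:1]=[N:3][C@@H:8](C(OC)OC)[C@@H:2]1C` from its reactant end to its product end, and state where its transition state lies and how high its barrier is.

Two bonds have to be made, N9-C2 and N3-C8, and none is drawn as breaking outright. N9-N1 drops to a single bond, and C2-C8 drops to a single bond. The structures show how these atoms are placed. In `COC(=O)[N:9]=[N+:1]=[N-:3]` the chain of nitrogens runs N9, N1, N3. N9 carries the ester group, N1 bears a formal positive charge and N3 a formal negative charge. In `COC(OC)/[CH:8]=[CH:2]/C` the double bond joins C8 and C2. C8 carries the carbon with the two methoxy groups, C2 carries the methyl group, and each keeps its hydrogen. The new bonds tie the two ends of the nitrogen chain to the two carbons of that double bond, N9 to C2 and N3 to C8, while N1 gains no new partner. In `COC(=O)[N:9]1[N:1]=[N:3][C@@H:8](C(OC)OC)[C@@H:2]1C` the ring has five atoms: N9, N1, N3, C8 and C2. The ester group stays on N9, and both formal charges are gone from the drawing. N1-N3 stands double in both drawings.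

As drawn, from left to right, this step is a 1,3-dipolar cycloaddition of an azide to an alkene.

The setting, unless another is named: electronic energy, B3LYP-D3(BJ)/def2-SVP, the gas phase, with a barrier measured from the complex of the two partners. The bond orders are of Wiberg's kind, in the IAO basis.

The atoms to look at are N9 and C2 on one side, N3 and C8 on the other: 2% into the stretch of the path in which the bonds change, the electronic energy at B3LYP-D3(BJ)/def2-SVP in the gas phase stands at 15.8 kcal/mol above the complex of the two partners; N9-C2 is 2.50 Å long (bond order 0.05), N3-C8 is 2.71 Å long (0.05).

Where does the transition state lie along the path? The transition state is reached at 42% of the stretch of the path in which the bonds change.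

How high does it stand? The calculation gives a barrier of 23.4 kcal/mol in electronic energy above the complex of the two partners at B3LYP-D3(BJ)/def2-SVP in the gas phase. Right beside it stands a barrier of 27.3 kcal/mol in electronic energy above the complex of the two partners at ωB97M-V/def2-TZVP//B3LYP-D3(BJ)/def2-SVP in the gas phase.

How far have N9-C2 and N3-C8 come at the transition state? The two forming bonds have made 32% of their change in bond order at the transition state, on average: by that measure (under 40% early, over 60% late) it is early; where it lies on the way, in per cent of the stretch, is another measure.

Along the path the bonds change in one stage.

The bonds to read next are again N9-C2 and N3-C8: 97% into the stretch of the path in which the bonds change, the electronic energy at B3LYP-D3(BJ)/def2-SVP in the gas phase stands at 10.1 kcal/mol below the complex of the two partners; N9-C2 is 1.62 Å long (bond order 0.87), N3-C8 is 1.56 Å long (0.93).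

At 97% of that stretch the path is not yet at its end: the energy there lies 12.4 kcal/mol above the minimum at the product end of the path. The step as a whole has a -22.5 kcal/mol reaction energy in electronic energy between the minima at the two ends of the path at B3LYP-D3(BJ)/def2-SVP in the gas phase.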